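In `[H]/N=[C:4](\[N:7]=[C:6]=C)[O:5]C>>C=[C:6]([N:7]=[C:4]=N)[O:5]C`, a methoxy group sits on C4, and its oxygen, O5, is one of the reacting atoms. A class means here the same pattern of bonds that form, break or change their order, between the same elements; its members are steps of two public data sets, computed anew.

The reactant, `[H]/N=[C:4](\[N:7]=[C:6]=C)[O:5]C`, is an imidate. C4 carries O5, a double bond to an unlabelled imine nitrogen that bears one hydrogen, and a single bond to N7. N7 has two neighbours as drawn: it links C4 to C6 and is doubly bonded to C6. C6 is doubly bonded in turn to a terminal methylene carbon, and N7, C6 and that methylene carbon form a ketenimine unit with cumulated double bonds. C6 has just these two neighbours, N7 and the methylene carbon. Along the chain, C4 and N7 separate O5 from C6. Both structures are neutral, with no formal charges as drawn, and one molecule stands on each side of the arrow.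

The step shifts the methoxy group from C4 to C6 across N7. O5-C6 forms and C4-O5 breaks, and the methyl group stays on O5. N7-C6 drops to a single bond, and C4-N7 rises to a double bond. At the saddle point the reacting atoms C4, O5, C6 and N7 form a ring of four atoms.

New in the product, `C=[C:6]([N:7]=[C:4]=N)[O:5]C`, is a carbodiimide unit: C4 now bears two double bonds, one to N7 and one to the imine nitrogen, which keeps its hydrogen. C6 now bears the methoxy group, its double bond to the methylene carbon and a single bond to N7.

Counted from the minimum at the reactant end of the path: electronic energies, gas phase, geometries from B3LYP-D3(BJ)/def2-SVP throughout. This step's barrier is 42.2 kcal/mol at B3LYP/def2-SVP and 41.3 kcal/mol at B3LYP-D3(BJ)/def2-SVP: it moves by -0.9 kcal/mol. Its class, 72 steps computed alike, has a median of -0.7 kcal/mol for that change, with eight of ten from -1.3 kcal/mol to -0.2 kcal/mol: this step lies inside that span. For a next step of this class computed alike: add the class's median to the barrier at B3LYP/def2-SVP and allow for 0.6 kcal/mol: in eight of ten or more of these steps the sum lay that near the barrier at B3LYP-D3(BJ)/def2-SVP. This step's own sum, 41.5 kcal/mol, misses its barrier at B3LYP-D3(BJ)/def2-SVP by 0.2 kcal/mol: within the allowance; without the median added the miss is 0.9 kcal/mol; this step is one of the 72 steps counted.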